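`C[C:6](=[O:8])/[CH:1]=[CH:2]\[O:4][C:3](=O)c1cc(F)cc(F)c1>>C/[C:6]([O:8][C:3](=O)c1cc(F)cc(F)c1)=[CH:1]/[CH:2]=[O:4]`

`C[C:6](=[O:8])/[CH:1]=[CH:2]\[O:4][CH:3]=O>>C/[C:6]([O:8][CH:3]=O)=[CH:1]/[CH:2]=[O:4]`

The two reactions drawn here belong to one class: read from left to right, each is a 1,5-shift of an acyl group between the two oxygens of an enol ester of a 1,3-dicarbonyl compound.

The single change between the two structures is the group on C3: the 3,5-difluorophenyl member has a 3,5-difluorophenyl ring there, and the hydrogen member has a hydrogen. Each starting material is a methyl ketone, with C6 as the carbonyl carbon and O8 as its oxygen. C6 is joined to C1, and a double bond links C1 and C2. C2 carries O4, and O4 is tied to the acyl carbon C3, which has a carbonyl oxygen of its own. That makes the 3,5-difluorophenyl member a difluorobenzoate and the hydrogen member a formate.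

The bond changes are the same in both reactions. O8-C3 forms and O4-C3 breaks, so C3 changes its oxygen partner. Along the chain, C6-C1 rises to a double bond and C2-O4 rises to a double bond, while O8-C6 drops to a single bond and C1-C2 drops to a single bond.

The changed group is bonded directly to C3, the atom that gains one bond and loses another. The two fluorines stand on ring carbons that are not bonded to C3.

Each product is an isomer of its starting material. C2 and O4 now form an aldehyde, the double bond links C6 and C1, and O8 carries the acyl group, still with its ring or its hydrogen on C3.

The numbers compared are electronic energies in the gas phase; the energies at both levels rest on the geometries optimised at B3LYP-D3(BJ)/def2-SVP; the two barriers have the same kind of zero: the reactant at its lowest located minimum; two barriers that lie 1.0 kcal/mol or less apart count as too close to call.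

At B3LYP-D3(BJ)/def2-SVP, the 3,5-difluorophenyl member has a barrier of 18.7 kcal/mol and the hydrogen member one of 14.5 kcal/mol: the hydrogen member has the lower barrier, by 4.2 kcal/mol.

At B3LYP-D3(BJ)/def2-TZVP one finds a barrier of 18.6 kcal/mol for the 3,5-difluorophenyl member and of 14.5 kcal/mol for the hydrogen member, a gap of 4.1 kcal/mol with the hydrogen member as the lower.

With the change of level the 3,5-difluorophenyl member's barrier moves by -0.1 kcal/mol and the hydrogen member's by 0.0 kcal/mol; taken as the hydrogen member's barrier less the 3,5-difluorophenyl member's, the gap is -4.2 kcal/mol at B3LYP-D3(BJ)/def2-SVP and -4.1 kcal/mol at B3LYP-D3(BJ)/def2-TZVP, a move of 0.1 kcal/mol.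

Taking the counted pairs of the class together, 311 pairs of 235 reactions, a barrier's move has a median size of 0.3 kcal/mol, a gap's move one of 0.3 kcal/mol, and eight of ten gaps move by no more than 0.7 kcal/mol; among the 175 pairs with a called gap at B3LYP-D3(BJ)/def2-SVP the order is the same at B3LYP-D3(BJ)/def2-TZVP for 144, the other way round for none and too close to call for 31; the count takes in this pair too.

Turning to a further pair of the class, the gap at B3LYP-D3(BJ)/def2-SVP carries over to B3LYP-D3(BJ)/def2-TZVP as it is, within 0.7 kcal/mol in eight cases of ten; a barrier's own median move, 0.3 kcal/mol, does not exceed a gap's 0.3 kcal/mol; these numbers are on the change of level alone, not on how true either level is.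

Here the gap moves by 0.1 kcal/mol, which is within the allowance of 0.7 kcal/mol; the hydrogen member has the lower barrier at B3LYP-D3(BJ)/def2-SVP and at B3LYP-D3(BJ)/def2-TZVP alike: the order holds.

How often such an estimate holds was counted on some computed cases of the class; for further cases it may hold less often.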